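`F[C:5]([CH:1]=[CH2:6])=[CH2:4].COC(=O)[C:9](CO)=[CH2:7]`

Six carbon atoms make up the ring in which the bonds change at the saddle point: C6, C1, C5 and C4 from the diene `C=CC(=C)F`, C7 and C9 from the alkene `C=C(CO)C(=O)OC`. With the labels in place the step is `F[C:5]([CH:1]=[CH2:6])=[CH2:4].COC(=O)[C:9](CO)=[CH2:7]>>COC(=O)[C@@:9]1(CO)[CH2:4][C:5](F)=[CH:1][CH2:6][CH2:7]1`.

What has to happen along that ring? C6-C7 forms, joining two methylene ends. C4-C9 forms as well, and C9 is the carbon that carries the ester group and the hydroxymethyl group. C6-C1, C5-C4 and C7-C9 each drop to a single bond. C1-C5 rises to a double bond, with the fluorine still on C5. The product `COC(=O)[C@]1(CO)CCC=C(F)C1` is a cyclohexene.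

In what shape do the two molecules meet? The diene is s-cis, and the optimised transition state is endo. The saddle point and the minima on both sides of it were optimised at B3LYP-D3(BJ)/def2-SVP in the gas phase. Every other energy below is a single point on those structures.

How high is the barrier, and from where is it counted? As the convention for the energies, barriers are counted from the separated molecules; unless something else is named they are given in electronic energy, in the gas phase, at B3LYP-D3(BJ)/def2-SVP. For the geometry's own level the result is a 10.4 kcal/mol barrier in electronic energy above the separated molecules at B3LYP-D3(BJ)/def2-SVP in the gas phase. On the product side stands a reaction energy in electronic energy between the separate, relaxed molecules of the two sides at B3LYP-D3(BJ)/def2-SVP in the gas phase that comes to -47.3 kcal/mol.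

What share of that barrier belongs to the dispersion term? Here, at B3LYP-D3(BJ)/def2-SVP, in electronic energy, the D3(BJ) dispersion term lowers the barrier, counted from the separated molecules, by 11.1 kcal/mol.

What does the same basis set give once that term is left out? The single points yield a 21.5 kcal/mol barrier in electronic energy above the separated molecules at B3LYP/def2-SVP//B3LYP-D3(BJ)/def2-SVP in the gas phase. For the whole step they yield a reaction energy in electronic energy between the separate, relaxed molecules of the two sides at B3LYP/def2-SVP//B3LYP-D3(BJ)/def2-SVP in the gas phase that comes to -38.0 kcal/mol.

And with the other basis set? The answer for the climb is a 21.9 kcal/mol barrier in electronic energy above the separated molecules at B3LYP/6-31G(d)//B3LYP-D3(BJ)/def2-SVP in the gas phase. The step as a whole comes with a reaction energy in electronic energy between the separate, relaxed molecules of the two sides at B3LYP/6-31G(d)//B3LYP-D3(BJ)/def2-SVP in the gas phase that comes to -37.3 kcal/mol.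

How does this last barrier stand against the one at the geometry's own level? In the calculation, set against B3LYP-D3(BJ)/def2-SVP, B3LYP/6-31G(d)//B3LYP-D3(BJ)/def2-SVP raises the barrier, counted from the separated molecules, by 11.5 kcal/mol, both in electronic energy in the gas phase. Outside that comparison, ωB97M-V/def2-TZVP, which benchmarks usually find more accurate, gives this step a barrier of 19.2 kcal/mol and a reaction energy of -47.6 kcal/mol on the same geometries.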